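Look at the reactant first, `COC(OC)[C@@H:3]([CH2:6][CH:8]=[CH2:1])[CH:2]=[CH2:4]`, and ask what sits on the reacting atoms. C3 is the carbon that carries a hydrogen, the dimethoxymethyl group, the vinyl group made of C2 and C4, and the allyl chain that starts at C6. C6 is a methylene carbon, C8 is the inner carbon of the allyl double bond, and C1 is its terminal methylene end. C4 is the terminal methylene end of the vinyl group. What has to happen to reach `COC(OC)/[CH:3]=[CH:2]/[CH2:4][CH2:1][CH:8]=[CH2:6]`? C6-C3 breaks. C1-C4 forms. C8-C6 rises to a double bond, and C3-C2 rises to a double bond. C1-C8 drops to a single bond, and C2-C4 drops to a single bond. The dimethoxymethyl group stays on C3 throughout. The six reacting atoms form a ring of six atoms at the transition state, and its shape is a boat.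

What would you say from the drawings alone? A forecaster who saw only the structures reasoned that the boat shape should cost extra energy, since the two allyl parts would stand eclipsed across the ring. It reasoned that the dimethoxymethyl group would give no special support to radicals or ions at the breaking bond, so that the barrier should stay near that of a plain acyclic diene in a boat. The forecaster argued that breaking and making should be balanced, so the two bonds would change together. It expected one continuous stage with a single saddle and no intermediate. The forecaster also judged that the saddle should be central between the two ends.

Now walk the path. Two conventions come first. For everything that follows, energies are given in electronic energy at B3LYP-D3(BJ)/def2-SVP in the gas phase, unless something else is named, and a barrier is counted from the minimum at the reactant end of the path. Likewise, the bond orders are of Wiberg's kind, in the IAO basis and the charges are IAO charges.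

Where is the top of the path, and where do the two ends of the ring stand there? Watch both carbon-carbon contacts at once: 50% into the stretch of the path in which the bonds change, the electronic energy at B3LYP-D3(BJ)/def2-SVP in the gas phase stands at 37.7 kcal/mol above the minimum at the reactant end of the path; C1-C4 is 2.23 Å long (bond order 0.39), C6-C3 is 2.23 Å long (0.38). The height of this point is the path's own barrier, and the calculation finds a barrier in electronic energy above the minimum at the reactant end of the path at B3LYP-D3(BJ)/def2-SVP in the gas phase that comes to 37.7 kcal/mol. A single-point energy on the same geometry yields a barrier in electronic energy above the minimum at the reactant end of the path at ωB97M-V/def2-TZVP//B3LYP-D3(BJ)/def2-SVP in the gas phase that comes to 45.0 kcal/mol. On the height, the blind forecast of 44.0 kcal/mol for the barrier in electronic energy above the minimum at the reactant end of the path at B3LYP-D3(BJ)/def2-SVP in the gas phase was 6.3 kcal/mol too high.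

And the place of the saddle? The blind forecast that the transition state would be central holds: judged by how far the bond changes have come, the transition state is central.

Now turn to the sequence of the two bonds. The forecast that the two bonds would change together along the path fits their equal lengths at the saddle, but the bond orders there lean against it: they put C6-C3, more than half broken, ahead of C1-C4, less than half formed, though the lead is not wide enough on every measure for a firm call.

Next, go on toward the product end and look at the same two contacts again, with the energy beside them. Close to the end of the stretch, 95% into the stretch of the path in which the bonds change, the electronic energy at B3LYP-D3(BJ)/def2-SVP in the gas phase stands at 18.5 kcal/mol above the minimum at the reactant end of the path; C1-C4 is 1.69 Å long (bond order 0.90), C6-C3 is 2.60 Å long (0.04).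

One question is left: how many stages does the path have between its two ends? The blind forecast that the path would run in one stage holds: the path has a single stage.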